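The bonds to be made in `[CH:4]#[N+:2][CH2-:6].COc1ccc(C[C:1]#[CH:5])cc1>>COc1ccc(C[C:1]2=[CH:5][CH2:6][N:2]=[CH:4]2)cc1` are C4-C1 and C6-C5, both between carbon atoms, and no bond breaks. The step drawn here, read from left to right, is a 1,3-dipolar cycloaddition of a nitrile ylide to an alkyne. The ylide `[CH:4]#[N+:2][CH2-:6]` is a chain of three heavy atoms with N2 in the middle. N2 bears the formal positive charge and stands between C4, reached through a carbon-nitrogen triple bond, and C6, reached through a single bond. C4 carries one hydrogen. C6 carries two hydrogens and the formal negative charge. The two ends of this chain, C4 and C6, are the atoms that gain new partners. The alkyne `COc1ccc(C[C:1]#[CH:5])cc1` is neutral and has its triple bond between C1 and C5. C5 is the terminal carbon and carries one hydrogen. C1 is the internal carbon and carries a methylene group, which links the alkyne to a benzene ring. That ring bears a methoxy group para to the methylene group, and both stand unaltered in the product. The labels fix the orientation of the two partners: the new bond C4-C1 joins the hydrogen-bearing end of the carbon-nitrogen triple bond to the substituted alkyne carbon, and the new bond C6-C5 joins the methylene end of the ylide to the alkyne carbon with the hydrogen. The product `COc1ccc(C[C:1]2=[CH:5][CH2:6][N:2]=[CH:4]2)cc1` is a neutral five-membered ring of four carbons and one nitrogen. In it, C1-C5 is a double bond, the ring holds one carbon-nitrogen double bond, and C6 is a ring methylene group between N2 and C5. Barriers from the separated molecules, in electronic energy, in the gas phase, on geometries optimised at B3LYP-D3(BJ)/def2-SVP. +2.3 kcal/mol: by so much this step's barrier moves from B3LYP-D3(BJ)/def2-SVP, 6.1 kcal/mol, to ωB97M-V/def2-TZVP, 8.4 kcal/mol. The class's own record, 50 steps computed alike: a median move of +2.9 kcal/mol, eight of ten from +2.4 kcal/mol to +4.6 kcal/mol: this step lies under the lower end of that span. Add the class's median to a barrier at B3LYP-D3(BJ)/def2-SVP: in eight of ten or more of these steps the sum lay within 1.7 kcal/mol of the barrier at ωB97M-V/def2-TZVP; on a next step of the class allow for as much. On this step itself 6.1 kcal/mol with the median added gives 9.0 kcal/mol, 0.6 kcal/mol from the 8.4 kcal/mol at ωB97M-V/def2-TZVP: within that allowance; that allowance is the span's longer side: a step can lie beyond the nearer end of the span and within the allowance; taken as it is, the barrier at B3LYP-D3(BJ)/def2-SVP misses that at ωB97M-V/def2-TZVP by 2.3 kcal/mol; this step is itself among the 50 steps counted.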